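`C[S@:9]([CH2:3][C:5]([N+](=O)[O-])=[CH2:4])=[O:6]>>C[S:9][O:6][CH2:4][C:5]([N+](=O)[O-])=[CH2:3]`

`C[S@:9]([CH2:3][C:5](C=O)=[CH2:4])=[O:6]>>C[S:9][O:6][CH2:4][C:5](C=O)=[CH2:3]`

Each of the two reactions drawn here, read from left to right, is a [2,3]-sigmatropic rearrangement of an allylic sulfoxide or selenoxide (the Mislow-Evans type).

The nitro member and the formyl member share one reacting frame: the sulfur atom S9 carries a methyl group, the oxygen O6 and the methylene carbon C3; C3 is bonded to C5, and C5 is joined by a double bond to the terminal methylene carbon C4. Both reactions make the same changes. The bond C4-O6 forms and C3-S9 breaks. C5-C3 rises to a double bond, C4-C5 drops to a single bond, and S9-O6 drops to a single bond. The one group that differs stands on C5: a nitro group in the nitro member, a formyl group in the formyl member. C5 neither forms nor breaks a bond; it stands between C3 and C4, the two carbons at which a bond breaks and a bond forms. In each product, S9 keeps its methyl group and is bonded to O6, O6 to C4 and C4 to C5, while C3 is the terminal methylene carbon of the double bond to C5.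

The two barriers have the same kind of zero: the reactant at its lowest located minimum; all barriers here are electronic energies from one level, B3LYP-D3(BJ)/def2-SVP; no structure is optimised anew in the solvent model: the geometries are the gas-phase ones; a gap is called only where it is larger than 1.0 kcal/mol. The nitro member's barrier stands at 10.9 kcal/mol and the formyl member's at 13.2 kcal/mol in the gas phase; the nitro member's is the lower by 2.3 kcal/mol. The nitro member comes to a barrier of 12.0 kcal/mol in a conductor-like polarizable continuum model of acetonitrile, the formyl member to one of 15.0 kcal/mol, a gap of 3.0 kcal/mol with the nitro member as the lower. From the gas phase to the conductor-like model of acetonitrile the nitro member's barrier moves by +1.1 kcal/mol and the formyl member's by +1.8 kcal/mol: the gap (the formyl member's barrier less the nitro member's) goes from +2.3 kcal/mol to +3.0 kcal/mol and so moves by 0.7 kcal/mol. Across 131 counted pairs of 119 reactions in this class, by size, the median move is 2.6 kcal/mol for a barrier and 0.4 kcal/mol for a gap, and eight gaps of ten move by 1.3 kcal/mol or less; taken over the 76 pairs whose gap is called in the gas phase: the same order in the conductor-like model of acetonitrile in 64, the other order in none, too close to call in 12; this pair is one of those counted. With a further pair of the class in view, the gap in the gas phase carries over to the conductor-like model of acetonitrile as it is, within 1.3 kcal/mol in eight cases of ten; against a gap's 0.4 kcal/mol, a barrier's own median move is 2.6 kcal/mol: twice as much or more; these numbers are on the change of medium alone, not on how true the continuum model is. This pair's own move of the gap, 0.7 kcal/mol, lies within the 1.3 kcal/mol that covers eight cases of ten; the order of the two holds, with the nitro member the lower in the gas phase as in the conductor-like model of acetonitrile.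

How often such an estimate holds was counted on some computed cases of the class; for further cases it may hold less often.

A basis as small as def2-SVP describes oxidised sulfur poorly. The gas-phase barriers are better taken from ωB97M-V/def2-TZVP, which on the same geometries gives 21.6 kcal/mol for the nitro member and 24.2 kcal/mol for the formyl member.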